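Look at the drawn structures before anything else. The reactant is `C/[N:1]=[C:9](\O)[N:3]1C[CH2:2]1`. What sits on the reacting atoms? N1 is an imine nitrogen that bears a methyl group and is double-bonded to C9. C9 bears a hydroxy group and is singly bonded to N3. N3 is the nitrogen of a three-membered ring, and C2 is one of the two methylene carbons of that ring. Now the product, `C[N:1]1[C:9](O)=[N:3]C[CH2:2]1`. Here N1, C9, N3, the unlabelled methylene carbon and C2 make up a five-membered ring, with the methyl group on N1 and the hydroxy group on C9 as they were.

Which bonds have to change? Set the two drawings side by side. C2-N3 breaks, so the three-membered ring is gone in the product. C2-N1 forms, and with it the five-membered ring closes. N1-C9 drops to a single bond, and C9-N3 rises to a double bond. The four reacting atoms, C2, N1, C9 and N3, form a ring of four atoms at the transition state.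

What would you expect from the structures alone? A forecaster who saw no number pictured an intramolecular substitution at a saturated carbon, in which one nitrogen would enter while the other would leave. The forecaster reasoned that opening the small ring should loosen the old bond readily, while the new bond would remain only partly made. The forecaster therefore expected the breaking bond to be further along than the forming one. On the lengths, it reasoned that the breaking bond should be stretched well past its normal value. The forming bond was expected to be a little longer than that, since the forecaster thought the closing five-membered ring would limit how close the entering nitrogen could come. On the barrier, the forecaster argued that a neutral nitrogen attacking carbon should build up charge separation with nothing around to stabilise it, and that this would make the step costly even with a strong driving force.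

How long are the two bonds at the saddle point? The calculation gives lengths of 2.12 Å for C2-N3 and 2.40 Å for C2-N1 at the transition state. On the breaking bond: the forecast of 2.02 Å for C2-N3 is 0.10 Å shorter than the calculated value and counts as a hit. On the forming bond: the forecast of 2.08 Å for C2-N1 is 0.32 Å shorter than the calculated value.

How far has each bond come? A word on the measure before you read it: the bond orders are of Wiberg's kind, in the IAO basis and the charges are IAO charges, at B3LYP-D3(BJ)/def2-SVP on the data set's geometries. The calculation gives a C2-N3 bond order of 0.46 at the transition state and a C2-N1 bond order of 0.26. As shares of the whole change: C2-N3 has made 52% of its change in bond order, and C2-N1 has made 25% of its change in bond order. On the two changing bonds: the blind forecast that C2-N3 would be further along than C2-N1 at the transition state holds: at the transition state, C2-N1 is less advanced than C2-N3. And the two bonds that change only in order? For these the calculation gives an N1-C9 bond order of 1.57 at the transition state and a C9-N3 bond order of 1.25. Which side does the saddle point look like? By the average, the two forming and breaking bonds have made 39% of their change in bond order on average, and the saddle point is early.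

Where does the charge sit on the three atoms of the substitution? The calculation puts -0.11 e on C2 at the transition state, -0.39 e on N1 and -0.43 e on N3.

Only now do you need energies, and the convention comes with them: the level is B3LYP-D3/TZVP in the gas phase and the energies are given in electronic energy, unless something else is named; a barrier is counted from the reactant as the data set optimised it on its own. The RGD1 data set gives the energies, at B3LYP-D3/TZVP; ours, on the set's geometries, are the bond orders and charges, at B3LYP-D3(BJ)/def2-SVP; the set assigned the saddle point to this reaction with a trained classifier, and it reports no path followed from it at a DFT level. The data set lists this step in the opposite direction: the side told here as the reactant is the one that it lists as the product, and the barrier told here is counted from the data set's own energies of the saddle point and of that side.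

How high is the barrier? The calculation gives a barrier in electronic energy at B3LYP-D3/TZVP in the gas phase (above the reactant as the data set optimised it on its own) that comes to 44.5 kcal/mol. On the height: the blind forecast of 33.0 kcal/mol for the barrier in electronic energy at B3LYP-D3/TZVP in the gas phase (above the reactant as the data set optimised it on its own) lies 11.5 kcal/mol under the calculated value. How do the two sides compare? The calculation gives a -28.4 kcal/mol reaction energy in electronic energy at B3LYP-D3/TZVP in the gas phase (between the molecules of the two sides, each as the data set optimised it on its own). And the way back? For that direction the calculation gives a reverse barrier of 72.9 kcal/mol in electronic energy at B3LYP-D3/TZVP in the gas phase (above the product as the data set optimised it on its own).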